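A sceptic starts with what the drawing can vouch for: `C[C:5]#[N+:7][CH-:4]/[CH:1]=[C:9](/C(F)(F)F)[CH3:2]>>C/[CH:5]=[N:7]/[CH:4]=[CH:1]\[C:9](C(F)(F)F)=[CH2:2]`. C5 carries a methyl group and is triply bonded to N7, which holds the positive charge. Beside N7 stands C4, the carbon with the negative charge, and C4 is bonded to C1. C1 is doubly bonded to C9, and C9 carries a trifluoromethyl group and the methyl carbon C2, which holds H2. As drawn, from left to right, this step is a [1,6] shift of hydrogen from a methyl group, cis to the dipole on the far carbon of the vinyl group, to the nitrile carbon of a C-vinyl nitrile ylide, giving a 2-azatriene.

Reading the two sides against each other, H2-C5 forms and H2-C2 breaks. C2-C9 rises to a double bond, C1-C4 rises to a double bond, C9-C1 drops to a single bond, and C5-N7 drops from a triple to a double bond. What has to be known before any figure is trusted? The saddle point and the minima on both sides were optimised at B3LYP-D3(BJ)/def2-SVP in the gas phase, and every other level here is a single point on those geometries. How high is the barrier at the geometry's own level? What does each other level give for this saddle point? How far does each stand from the geometry's own value?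

What follows is electronic energy at B3LYP-D3(BJ)/def2-SVP in the gas phase, with each barrier counted from the reactant at its lowest located minimum, wherever nothing else is named. The shift of H2 meets a 13.9 kcal/mol barrier in electronic energy above the reactant at its lowest located minimum at B3LYP-D3(BJ)/def2-SVP in the gas phase. A single point with a second basis set comes next, and the calculation has a 14.9 kcal/mol barrier in electronic energy above the reactant at its lowest located minimum at B3LYP-D3(BJ)/def2-TZVP//B3LYP-D3(BJ)/def2-SVP in the gas phase. That basis set with another functional brings a 13.0 kcal/mol barrier in electronic energy above the reactant at its lowest located minimum at PBE0-D3(BJ)/def2-TZVP//B3LYP-D3(BJ)/def2-SVP in the gas phase. Two further levels share one functional. One yields a 15.5 kcal/mol barrier in electronic energy above the reactant at its lowest located minimum at M06-2X/6-31G(d)//B3LYP-D3(BJ)/def2-SVP in the gas phase. The other yields a 16.7 kcal/mol barrier in electronic energy above the reactant at its lowest located minimum at M06-2X/def2-TZVP//B3LYP-D3(BJ)/def2-SVP in the gas phase. The round closes with a 15.4 kcal/mol barrier in electronic energy above the reactant at its lowest located minimum at ωB97M-V/def2-TZVP//B3LYP-D3(BJ)/def2-SVP in the gas phase.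

Now the energy of the step as a whole, from the reactant to the product with its methylene end at C2. The geometry's own level assigns a reaction energy of -16.6 kcal/mol in electronic energy between the reactant and the product, each at its lowest located minimum at B3LYP-D3(BJ)/def2-SVP in the gas phase, and the second basis set assigns a reaction energy of -17.2 kcal/mol in electronic energy between the reactant and the product, each at its lowest located minimum at B3LYP-D3(BJ)/def2-TZVP//B3LYP-D3(BJ)/def2-SVP in the gas phase. Then come a reaction energy of -17.1 kcal/mol in electronic energy between the reactant and the product, each at its lowest located minimum at PBE0-D3(BJ)/def2-TZVP//B3LYP-D3(BJ)/def2-SVP in the gas phase and a reaction energy of -20.9 kcal/mol in electronic energy between the reactant and the product, each at its lowest located minimum at M06-2X/6-31G(d)//B3LYP-D3(BJ)/def2-SVP in the gas phase. The round closes with a reaction energy of -19.8 kcal/mol in electronic energy between the reactant and the product, each at its lowest located minimum at M06-2X/def2-TZVP//B3LYP-D3(BJ)/def2-SVP in the gas phase and a reaction energy of -21.8 kcal/mol in electronic energy between the reactant and the product, each at its lowest located minimum at ωB97M-V/def2-TZVP//B3LYP-D3(BJ)/def2-SVP in the gas phase.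

That leaves the distance of each level from the geometry's own barrier, taken in the same order. What separates the two basis sets? Set against B3LYP-D3(BJ)/def2-SVP, B3LYP-D3(BJ)/def2-TZVP//B3LYP-D3(BJ)/def2-SVP moves the barrier, counted from the reactant at its lowest located minimum, by 1.0 kcal/mol: the two values count as about the same; both barriers are in electronic energy in the gas phase. And the other functional on that basis set? Set against B3LYP-D3(BJ)/def2-SVP, PBE0-D3(BJ)/def2-TZVP//B3LYP-D3(BJ)/def2-SVP moves the barrier, counted from the reactant at its lowest located minimum, by 0.9 kcal/mol: the two values count as about the same; both barriers are in electronic energy in the gas phase. Then the pair that shares one functional. Set against B3LYP-D3(BJ)/def2-SVP, M06-2X/6-31G(d)//B3LYP-D3(BJ)/def2-SVP raises the barrier, counted from the reactant at its lowest located minimum, by 1.6 kcal/mol; both barriers are in electronic energy in the gas phase. Set against B3LYP-D3(BJ)/def2-SVP, M06-2X/def2-TZVP//B3LYP-D3(BJ)/def2-SVP raises the barrier, counted from the reactant at its lowest located minimum, by 2.8 kcal/mol; both barriers are in electronic energy in the gas phase. One level remains. Set against B3LYP-D3(BJ)/def2-SVP, ωB97M-V/def2-TZVP//B3LYP-D3(BJ)/def2-SVP raises the barrier, counted from the reactant at its lowest located minimum, by 1.5 kcal/mol; both barriers are in electronic energy in the gas phase.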